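The forecaster could see the structures, the bonds that change, the level and the medium, and it could see none of the numbers of the calculation. The reaction as drawn is `[H]/[N:1]=[C:3](\C)N.C[NH:6][CH:4](N)[CH3:2]>>C/[N:6]=[CH:4]\N.C[C:3](N)([NH2:1])[CH3:2]`. Partner A is `C[NH:6][CH:4]([CH3:2])N`, which bears C2, C4, N6 and H6, and partner B is `[H]/[N:1]=[C:3](\C)N`, which bears N1 and C3.

What do the drawings show? C2 is a methyl carbon bound to C4, and C4 also carries N6 and an amino group. N6 carries H6 and a methyl group. C3 carries a methyl group and an amino group, and it is doubly bonded to N1, which carries a hydrogen of its own. C3-C2 and N1-H6 form, while C2-C4 and H6-N6 break. C4-N6 rises to a double bond and C3-N1 drops to a single bond. The methyl group on C4 thus passes to C3 as H6 passes from N6 to N1, and the reacting atoms form a ring of six atoms at the transition state.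

What kind of transition state was to be looked for? The forecaster reasoned that each lost bond would be replaced by a bond of the same kind. It concluded that the transition state should be central.

And what would set the height of the barrier? The forecaster thought the migrating methyl group would be the decisive feature. It reasoned that a hydrogen could bridge two centres at low cost with its spherical orbital. It argued that a saturated carbon would have to pass through a five-coordinate, inverting geometry, and that this could not run smoothly inside a ring of six atoms, but it was mistaken about the need to invert, since such a carbon can migrate with retention.

What of the lengths? The forecaster expected C3-C2 to be a long partial bond at the transition state. It expected H6 to stand about midway between the two nitrogens, with H6-N6 stretched.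

Now the energies. Unless something else is named, an energy here is an electronic energy at M06-2X/def2-TZVP on geometries from B3LYP-D3(BJ)/def2-SVP in the gas phase, and a barrier is counted from the separated molecules. Between the two sides of the reaction stands a reaction energy of 2.1 kcal/mol in electronic energy between the separate, relaxed molecules of the two sides at M06-2X/def2-TZVP//B3LYP-D3(BJ)/def2-SVP in the gas phase. Split into its parts at the saddle point, the 97.8 kcal/mol of electronic energy to distort partner A, the 5.3 kcal/mol of electronic energy to distort partner B and the electronic interaction energy of -44.2 kcal/mol between them add up to the barrier of 58.9 kcal/mol in electronic energy above the separated molecules at B3LYP-D3(BJ)/def2-SVP in the gas phase. The climb itself comes out as a barrier of 68.7 kcal/mol in electronic energy above the separated molecules at M06-2X/def2-TZVP//B3LYP-D3(BJ)/def2-SVP in the gas phase. The blind forecast of 55.0 kcal/mol for the barrier in electronic energy above the separated molecules at M06-2X/def2-TZVP//B3LYP-D3(BJ)/def2-SVP in the gas phase was 13.7 kcal/mol too low.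

Then the carbon side of the ring. For the new carbon-carbon bond the path has C3-C2 measuring 1.55 Å at the product end of the path and C3-C2 measuring 2.67 Å at the transition state. The forecast of 2.12 Å for C3-C2 was 0.55 Å too short. The old carbon-carbon bond has C2-C4 measuring 1.54 Å at the reactant end of the path and C2-C4 measuring 2.58 Å at the transition state.

The proton comes next. Its bond to the departing nitrogen has H6-N6 measuring 1.03 Å at the reactant end of the path and H6-N6 measuring 1.29 Å at the transition state. The forecast of 1.25 Å for H6-N6 was 0.04 Å too short, which counts as a hit. On the receiving nitrogen, the optimised structure has N1-H6 measuring 1.27 Å.

There remains the look of the transition state. The bond orders are of Wiberg's kind, in the IAO basis and the charges are IAO charges, at B3LYP-D3(BJ)/def2-SVP. The two carbon-nitrogen bonds of the ring show a bond order of 1.50 for C4-N6 at the transition state and a bond order of 1.48 for C3-N1. Between the molecules, partner A has taken up 0.18 e of charge at the transition state, and partner B has given up 0.18 e of charge at the transition state. On the carbon side, C3-C2 stands at 20% of its change in bond order at the transition state, and C2-C4 stands at 78% of its change in bond order. On the proton side, N1-H6 stands at 48% of its change in bond order, and H6-N6 stands at 51% of its change in bond order. The four forming and breaking bonds have made 49% of their change in bond order on average. The blind forecast that the transition state would be central holds: this is a central transition state.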